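`CC(C)(C)O/[C:11]([CH:7]=[CH2:6])=[CH:1]/[CH:4]=[CH:5]\[CH3:2]>>CC(C)(C)O[C:11](=[CH:7]/[CH3:6])/[CH:1]=[CH:4]\[CH:5]=[CH2:2]`

`CC(C)(C)/[C:11]([CH:7]=[CH2:6])=[CH:1]/[CH:4]=[CH:5]\[CH3:2]>>CC(C)(C)[C:11](=[CH:7]/[CH3:6])/[CH:1]=[CH:4]\[CH:5]=[CH2:2]`

The two reactions drawn here belong to one class: read from left to right, each is a [1,7]-sigmatropic hydrogen shift.

The single change between the two structures is the group on C11: the tert-butoxy member carries a tert-butoxy group there, joined through its oxygen, and the tert-butyl member a tert-butyl group, joined through its quaternary carbon. Everything else in the two reactants is the same. Each is an open chain of seven carbons, running C6, C7, C11, C1, C4, C5, C2, with three conjugated double bonds, C7-C6, C1-C11 and C5-C4, and a methyl end at C2. In both reactions H2-C2 breaks and H2-C6 forms: H2 passes from one end of the chain to the other. In the same step C7-C6, C1-C11 and C5-C4 each drop to a single bond, while C2-C5, C4-C1 and C11-C7 each rise to a double bond. The varied group sits on C11, an atom that makes and breaks no bond to H2. C11 is bonded to C7, and C7 is bonded to C6, the atom that receives H2; four bonds separate C11 from C2. Each product is again an open chain with three conjugated double bonds, now with a methyl end at C6 and a methylene end at C2, and the varied group remains on C11.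

Both media use one set of geometries, optimised in the gas phase; which barrier is the lower is said only for gaps over 1.0 kcal/mol; electronic energy and the level B3LYP-D3(BJ)/def2-SVP apply to every barrier here; for either member a barrier is the height above the reactant at its lowest located minimum. In the gas phase, the tert-butoxy member has a barrier of 22.9 kcal/mol and the tert-butyl member one of 21.7 kcal/mol, a gap of 1.2 kcal/mol with the tert-butyl member as the lower. In a conductor-like polarizable continuum model of toluene the calculation gives 23.2 kcal/mol for the tert-butoxy member and 21.9 kcal/mol for the tert-butyl member, a gap of 1.3 kcal/mol with the tert-butyl member as the lower. The tert-butoxy member's barrier moves by +0.3 kcal/mol from the gas phase to the conductor-like model of toluene, the tert-butyl member's by +0.2 kcal/mol; the gap between the two, counted as the tert-butyl member's barrier less the tert-butoxy member's, changes from -1.2 kcal/mol to -1.3 kcal/mol, by 0.1 kcal/mol. Among 164 counted pairs that 66 reactions of the class form, a single barrier moves by a median of 0.3 kcal/mol, the gap of a pair by a median of 0.1 kcal/mol, signs left aside; eight of ten gaps stay within 0.3 kcal/mol; 102 of the pairs have a gap that is called in the gas phase: in the conductor-like model of toluene the order is kept in 98 of these, turned round in none and too close to call in 4; the count takes in this pair too. For a further pair of this class, what the gap is in the gas phase serves as the estimate in the conductor-like model of toluene, and eight of ten stay within 0.3 kcal/mol of that; a single barrier is another matter: its median move, 0.3 kcal/mol, is at least twice the gap's, 0.1 kcal/mol; the 0.3 kcal/mol comes from the spread of the gaps' moves and says nothing of the error of the continuum model. With 0.1 kcal/mol, the move of this pair's gap lies within the allowance of 0.3 kcal/mol; and the order stands: the lower barrier is the tert-butyl member's in the gas phase and in the conductor-like model of toluene.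

How often such an estimate holds was counted on some computed cases of the class; for further cases it may hold less often.

B3LYP-D3(BJ)/def2-SVP puts the gas-phase barriers too low: on the same geometries ωB97M-V/def2-TZVP gives 28.4 kcal/mol for the tert-butoxy member and 28.9 kcal/mol for the tert-butyl member. By those values the two barriers are too close to rank. In toluene, by the same solvent shifts as above, they become 28.7 kcal/mol for the tert-butoxy member and 29.1 kcal/mol for the tert-butyl member, so there the two barriers are too close to rank.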